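In `Clc1ccc([N:1]=[N+:8]=[N-:9])cc1.C[C:5]#[C:7]c1ccoc1>>C[c:5]1[n:9][n:8][n:1](-c2ccc(Cl)cc2)[c:7]1-c1ccoc1` the bonds to be made are N1-C7 and N9-C5. N1 is the azide nitrogen that carries the chlorophenyl ring, and N9 is the terminal nitrogen of the azide. C7 is the alkyne carbon that carries the furan ring, and C5 is the alkyne carbon that carries the methyl group. Nothing is drawn as broken: N8-N9 and C7-C5 remain as bonds in the product. The product is a five-membered ring of C5, N9, N8, N1 and C7, with the chlorophenyl ring on N1, the furan ring on C7 and the methyl group on C5. The step drawn here, read from left to right, is a 1,3-dipolar cycloaddition of an azide to an alkyne.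

Where do the structures of this step come from? The saddle point and the minima on both sides were optimised at B3LYP-D3(BJ)/def2-SVP. The two other levels, B3LYP-D3(BJ)/def2-TZVP and ωB97X-D/6-311+G(d,p), are single points on those structures.

What does going from the geometry's own level to each of the others do to the barrier? Energies are given in electronic energy at B3LYP-D3(BJ)/def2-SVP in the gas phase and a barrier is counted from the separated molecules, unless something else is named. With B3LYP-D3(BJ)/def2-SVP as the reference, B3LYP-D3(BJ)/def2-TZVP//B3LYP-D3(BJ)/def2-SVP gives a barrier, counted from the separated molecules, that is 3.2 kcal/mol higher, in electronic energy in the gas phase. With B3LYP-D3(BJ)/def2-SVP as the reference, ωB97X-D/6-311+G(d,p)//B3LYP-D3(BJ)/def2-SVP gives a barrier, counted from the separated molecules, that is 5.2 kcal/mol higher, in electronic energy in the gas phase.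

With the shifts settled, what are the barriers themselves? The order of the levels stays as it was. For the structures as optimised, the step has a barrier of 13.8 kcal/mol in electronic energy above the separated molecules at B3LYP-D3(BJ)/def2-SVP in the gas phase. The single point with the changed basis set gives the step a barrier of 17.0 kcal/mol in electronic energy above the separated molecules at B3LYP-D3(BJ)/def2-TZVP//B3LYP-D3(BJ)/def2-SVP in the gas phase. The single point with the changed functional and basis set gives it a barrier of 19.0 kcal/mol in electronic energy above the separated molecules at ωB97X-D/6-311+G(d,p)//B3LYP-D3(BJ)/def2-SVP in the gas phase.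

One question is left: what lies between the two ends of the step in energy? Here too the levels come in the same order. The step has a -68.3 kcal/mol reaction energy in electronic energy between the separate, relaxed molecules of the two sides at B3LYP-D3(BJ)/def2-SVP in the gas phase. Next stands a -61.3 kcal/mol reaction energy in electronic energy between the separate, relaxed molecules of the two sides at B3LYP-D3(BJ)/def2-TZVP//B3LYP-D3(BJ)/def2-SVP in the gas phase. The third level gives a -71.5 kcal/mol reaction energy in electronic energy between the separate, relaxed molecules of the two sides at ωB97X-D/6-311+G(d,p)//B3LYP-D3(BJ)/def2-SVP in the gas phase.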